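The question is how the step `[BH3-:5][NH3+:6].COC[C:1](COC)=[O:9]>>[BH2:5][NH2:6].COC[CH:1](COC)[OH:9]` runs: how high is its barrier, and what does its transition state look like?

The forecaster saw only the structures, the bonds that change, the level and the medium, with no number of the calculation. The step drawn here, read from left to right, is a transfer of two hydrogens from an amine borane to a carbonyl group. Partner A is `[BH3-:5][NH3+:6]`, which bears H5, B5, N6 and H6, and partner B is `COC[C:1](=[O:9])COC`, which bears C1 and O9. In partner A, B5 bears three hydrogens and N6 bears three hydrogens, with a formal negative charge on B5 and a formal positive charge on N6. In partner B, C1 carries two methoxymethyl groups and a double bond to O9. H5-C1 and H6-O9 form, B5-H5 and H6-N6 break, and C1-O9 drops to a single bond. The products as drawn are `[BH2:5][NH2:6]` and `COC[CH:1]([OH:9])COC`, with the former H5 on C1 and the former H6 on O9.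

The forecaster reasoned that H5 would travel to C1 as a hydridic hydrogen, and that H6 would travel to O9 as a protic hydrogen. It thought that these two characters would be matched to the polarization of the carbonyl group. The forecaster judged that the two methoxymethyl groups would leave this carbonyl group less electrophilic than an aldehyde. The forecaster expected a barrier above that of a formaldehyde-like partner. On the shape of the transition state, the hydride motion should lead and the proton motion should lag. The forecaster expected a clearly stretched B5-H5 bond with the H5-C1 bond partly made. The forecaster argued that H6-N6 would be only mildly elongated, and that O9 would become basic enough to take H6 only once the delivery of H5 had built negative charge on it. The forecaster concluded that the advanced transfer of H5 and the lagging transfer of H6 would balance in a central transition state.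

Now the calculation. For the energies, here the level is ωB97M-V/def2-TZVP//B3LYP-D3(BJ)/def2-SVP in the gas phase, energies are told in electronic energy and a barrier is measured from the complex of the two partners, save where something else is named. The path has a single stage, and its saddle point has a single imaginary frequency of 730i cm-1. The step as a whole comes with a -15.0 kcal/mol reaction energy at ωB97M-V/def2-TZVP//B3LYP-D3(BJ)/def2-SVP in the gas phase, in electronic energy, between the minima at the two ends of the path. How high is the climb on the way there? The calculation gives a barrier of 17.1 kcal/mol at ωB97M-V/def2-TZVP//B3LYP-D3(BJ)/def2-SVP in the gas phase, in electronic energy, above the complex of the two partners. The blind forecast of 24.0 kcal/mol for the barrier in electronic energy above the complex of the two partners at ωB97M-V/def2-TZVP//B3LYP-D3(BJ)/def2-SVP in the gas phase turned out 6.9 kcal/mol too high.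

Next, the partners themselves. The electronic distortion energy of partner B at B3LYP-D3(BJ)/def2-SVP in the gas phase, 17.1 kcal/mol, is smaller than that of partner A, 20.5 kcal/mol. The distorted partners then meet with an electronic interaction energy of -40.4 kcal/mol between the two distorted partners at the transition state at B3LYP-D3(BJ)/def2-SVP in the gas phase. Among the frontier orbitals of the separate partners stand the HOMO of partner A at -7.4 eV at B3LYP-D3(BJ)/def2-SVP and the LUMO of partner B at -0.8 eV at B3LYP-D3(BJ)/def2-SVP. The gap from the HOMO of partner A to the LUMO of partner B at B3LYP-D3(BJ)/def2-SVP, 6.6 eV, and the gap from the HOMO of partner B to the LUMO of partner A at B3LYP-D3(BJ)/def2-SVP, 6.6 eV, are about the same.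

The geometry comes next, beginning with the hydrogen on boron. H5 begins with a B5-H5 distance of 1.23 Å at the reactant end of the path. The optimised structure at the saddle point has a B5-H5 distance of 1.36 Å at the transition state and an H5-C1 distance of 1.37 Å. The forecast of 1.45 Å for H5-C1 turned out 0.08 Å too long, which counts as a hit.

The other migrating hydrogen, H6, begins with an H6-N6 distance of 1.02 Å at the reactant end of the path. Its two contacts in the saddle-point structure are an H6-O9 distance of 1.37 Å at the transition state and an H6-N6 distance of 1.15 Å. The forecast of 1.15 Å for H6-N6 turned out exactly right, which counts as a hit.

What remains is the electronic side of the same structure. The charges are IAO charges and the bond orders are of Wiberg's kind, in the IAO basis, at B3LYP-D3(BJ)/def2-SVP. Between the partners, partner A has given up 0.26 e of charge at the transition state, and partner B has taken up 0.26 e of charge at the transition state. On boron, the calculation pairs B5 with a charge of -0.35 e at the reactant end of the path with B5 with a charge of -0.16 e at the transition state.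

How far has each bond come? Among the bonds that form, the bond order of H6-O9 at the transition state, 0.29, is smaller than that of H5-C1, 0.42. Among those that break, the bond order of B5-H5 at the transition state, 0.51, is smaller than that of H6-N6, 0.60. The remaining two bonds on the path stand at C1-O9 with a bond order of 1.34 at the transition state and B5-N6 with a bond order of 0.92. At the transition state, H6-O9 and H6-N6 are about equally far along, and B5-H5 and H5-C1 are about equally far along at the transition state. Over the whole set, the four forming and breaking bonds have made 41% of their change in bond order on average at the transition state, with a synchronicity of 0.90 at the transition state. The blind forecast that the transition state would be central holds: the transition state is central.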